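Exam question: for the conversion of the allyl sulfinate `C=CCO[S@@](=O)c1ccc(F)cc1` into the allyl sulfone `C=CCS(=O)(=O)c1ccc(F)cc1`, state which bonds change, in what sequence, and how high the step climbs.

Answer: the step as drawn, with its labels, is `O=[S@@:8](c1ccc(F)cc1)[O:7][CH2:2][CH:3]=[CH2:5]>>O=[S@:8](c1ccc(F)cc1)([CH2:5][CH:3]=[CH2:2])=[O:7]`. On the left, S8 carries three groups: the fluorophenyl ring, an oxygen drawn with a double bond, and O7, which is singly bonded to S8 and links it to the allyl group. In that allyl group, C2 is the methylene carbon on O7, C3 is the middle carbon, and C5 is the terminal methylene carbon, double-bonded to C3. On the right, S8 still carries the fluorophenyl ring and the first oxygen, O7 is drawn double to S8, and the allyl group hangs on S8 through C5, with C2 now the terminal carbon. The allyl group thus changes the end by which it is attached: C2 on oxygen at the left, C5 on sulfur at the right. Comparing the two sides, C5-S8 forms and C2-O7 breaks. In the drawing, C3-C2 rises to a double bond, C5-C3 drops to a single bond and O7-S8 rises to a double bond.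

As drawn, from left to right, this step is a [2,3] rearrangement of an allyl sulfinate to an allyl sulfone.

The drawing leaves open how high the step climbs, where the transition state lies and in what sequence the two bonds change. For the numbers that come next, the level is B3LYP-D3(BJ)/def2-SVP in the gas phase and the energies are given in electronic energy, unless something else is named; a barrier is counted from the minimum at the reactant end of the path. In addition, by bond order is meant the Wiberg bond order in the IAO basis, by charge the IAO charge.

Along the path, the atoms to look at are C2 and O7 on the breaking side, and C5 and S8 on the forming side. 24% into the stretch of the path in which the bonds change, the electronic energy at B3LYP-D3(BJ)/def2-SVP in the gas phase stands at 31.5 kcal/mol above the minimum at the reactant end of the path; C5-S8 is 2.59 Å long (bond order 0.14), C2-O7 is 1.87 Å long (0.58).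

Where does the transition state lie? The transition state lies at 36% of the stretch of the path in which the bonds change. For the climb to it, the calculation finds a barrier in electronic energy above the minimum at the reactant end of the path at B3LYP-D3(BJ)/def2-SVP in the gas phase that comes to 33.6 kcal/mol. Beside it stands a barrier in electronic energy above the minimum at the reactant end of the path at ωB97M-V/def2-TZVP//B3LYP-D3(BJ)/def2-SVP in the gas phase that comes to 35.0 kcal/mol.

Do C2-O7 and C5-S8 change together or one after the other? Along the path C2-O7 changes before C5-S8. In numbers, C2-O7 reaches half of its change at 30% of the stretch of the path in which the bonds change, and C5-S8 reaches half of its change at 55% of that stretch.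

Which of the two has come further at the transition state? At the transition state, C5-S8 is less advanced than C2-O7. The path runs in one stage.

Turning back to C5 and S8, and to C2 and O7, 100% into the stretch of the path in which the bonds change, the electronic energy at B3LYP-D3(BJ)/def2-SVP in the gas phase stands at 12.8 kcal/mol above the minimum at the reactant end of the path; C5-S8 is 1.95 Å long (bond order 0.68), C2-O7 is 2.67 Å long (0.03). The point at 100% of that stretch is not the path's end: its energy stands 11.4 kcal/mol above the minimum at the product end of the path. The calculation gives a reaction energy in electronic energy between the minima at the two ends of the path at B3LYP-D3(BJ)/def2-SVP in the gas phase that comes to 1.4 kcal/mol. A basis as small as def2-SVP describes oxidised sulfur poorly. B3LYP-D3(BJ)/def2-SVP puts this step's reaction energy too high: on the same geometries ωB97M-V/def2-TZVP gives -12.5 kcal/mol. In electronic energy the step is therefore downhill, not uphill.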